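As a bench chemist I start with what hangs on the reacting atoms. In `COC[C:5]#[N+:1][S-:3]`, C5 carries a methoxymethyl group and is drawn with a triple bond to N1. N1 bears the formal plus charge and holds S3, which bears the formal minus charge and has nothing else on it. In the alkene `[CH2:6]=[CH:8]SC`, C8 carries a methylthio group and one hydrogen, and C6, at the other end of the double bond, is a bare methylene end. The step as drawn is `COC[C:5]#[N+:1][S-:3].CS[CH:8]=[CH2:6]>>COC[C:5]1=[N:1][S:3][CH2:6][C@@H:8]1SC`. The step drawn here, read from left to right, is a 1,3-dipolar cycloaddition of a nitrile sulfide to an alkene.

Two bonds form, C5-C8 and S3-C6. S3 goes to the methylene end C6 and C5 goes to C8, so the methoxymethyl group and the methylthio group land on neighbouring ring carbons. The product `COC[C:5]1=[N:1][S:3][CH2:6][C@@H:8]1SC` holds a five-membered ring. C5-N1 is drawn triple on the left of the arrow and double on the right; C8-C6 is drawn double on the left and single on the right. The formal charges on N1 and S3 are gone from the product as drawn, and C8 is drawn there as a stereocentre.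

The drawing leaves open what this costs and what the path looks like. For the numbers that come next, the level is B3LYP-D3(BJ)/def2-SVP in the gas phase and the energies are given in electronic energy, unless something else is named; a barrier is counted from the complex of the two partners. Likewise, by bond order is meant the Wiberg bond order in the IAO basis.

How far apart do C5 and C8, and S3 and C6, stand near the start of the stretch? 2% into the stretch of the path in which the bonds change, the electronic energy at B3LYP-D3(BJ)/def2-SVP in the gas phase stands at 6.9 kcal/mol above the complex of the two partners; C5-C8 is 2.68 Å long (bond order 0.05), S3-C6 is 2.97 Å long (0.07).

Where does the transition state lie? The transition state comes at 39% of the stretch of the path in which the bonds change.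

How high does that top stand? The calculation finds a barrier in electronic energy above the complex of the two partners at B3LYP-D3(BJ)/def2-SVP in the gas phase that comes to 14.0 kcal/mol. Beside it goes a barrier in electronic energy above the complex of the two partners at ωB97M-V/def2-TZVP//B3LYP-D3(BJ)/def2-SVP in the gas phase that comes to 17.2 kcal/mol.

How far have the bond changes come at the top? Judged by how far the bond changes have come, the transition state is early. Along the path the bonds change in one stage.

What do C5-C8 and S3-C6 look like on the other side of the top? 99% into the stretch of the path in which the bonds change, the electronic energy at B3LYP-D3(BJ)/def2-SVP in the gas phase stands at 23.5 kcal/mol below the complex of the two partners; C5-C8 is 1.55 Å long (bond order 0.96), S3-C6 is 2.12 Å long (0.89).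

The point at 99% of that stretch is not the path's end: its energy stands 11.5 kcal/mol above the minimum at the product end of the path. The whole step comes out with a -35.0 kcal/mol reaction energy in electronic energy between the minima at the two ends of the path at B3LYP-D3(BJ)/def2-SVP in the gas phase. On the same geometries the more reliable ωB97M-V/def2-TZVP gives this step a reaction energy of -43.0 kcal/mol.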